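`C[C:6](=[O:9])[N:4](c1ccc(C(F)(F)F)cc1)[SiH3:5]`

I look at the atoms around the reaction before anything else. N4 carries three groups: the silyl group with Si5, the carbonyl carbon C6 and an aryl ring. C6 carries a methyl group and a double bond to O9. I write out the trifluoromethyl member as drawn: `C[C:6](=[O:9])[N:4](c1ccc(C(F)(F)F)cc1)[SiH3:5]>>C/[C:6]([O:9][SiH3:5])=[N:4]\c1ccc(C(F)(F)F)cc1`. On the right side Si5 sits on O9, and N4 has a double bond to C6. Now I commit to the list of changes. Si5-O9 forms. Si5-N4 breaks. N4-C6 rises to a double bond. C6-O9 drops to a single bond. The silyl group has moved from nitrogen to oxygen, and the carbon between them has swapped its double bond from oxygen to nitrogen. All five members share these four changes.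

What differs? One group on the aryl ring. I read it off the reactants. The trifluoromethyl member starts from `C[C:6](=[O:9])[N:4]([SiH3:5])c1ccc(C(F)(F)F)cc1`. The acetyl member starts from `CC(=O)c1ccc([N:4]([SiH3:5])[C:6](C)=[O:9])cc1`. The methoxycarbonyl member starts from `COC(=O)c1ccc([N:4]([SiH3:5])[C:6](C)=[O:9])cc1`. The chloro member starts from `C[C:6](=[O:9])[N:4]([SiH3:5])c1ccc(Cl)cc1`, and the fluoro member from `C[C:6](=[O:9])[N:4]([SiH3:5])c1ccc(F)cc1`. In every case the varied group stands on the ring carbon opposite the one bonded to N4. It touches none of the four reacting atoms. I can sort the five into three sets as drawn. The acetyl and methoxycarbonyl members put a carbonyl carbon on the ring. That second carbonyl stays as drawn on both sides of the reaction. The trifluoromethyl member puts on the ring a carbon with three fluorines. The chloro and fluoro members put a halogen atom straight on the ring.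

What can the varied group do to the step? I take up the forecaster's reasoning here, made from the structures alone. The forecaster reasoned that electron density would drain onto N4 as the silyl group leaves. It reasoned that the ranking would turn on how each group handles negative charge on that nitrogen. The forecaster expected that the acetyl and methoxycarbonyl groups would pass this charge through the ring onto their own carbonyl oxygen. It expected the lowest barriers from those two. The forecaster judged that acetyl would be the slightly stronger acceptor because an alkoxy donor should weaken the carbonyl of the methoxycarbonyl group. Acetyl would then sit lowest and methoxycarbonyl next. The forecaster thought that the trifluoromethyl group would withdraw strongly with no such outlet for the charge. It would come third. The chloro group should withdraw inductively and donate weakly into the ring, and its net help should be small. The fluoro group should be nearly neutral overall, with its strong inductive pull almost cancelled by lone-pair donation. The forecaster concluded that fluoro would have the highest barrier and chloro the second highest.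

Now I need energies. What follows is electronic energy at ωB97M-V/def2-TZVP on geometries from B3LYP-D3(BJ)/def2-SVP in the gas phase wherever nothing else is named, with each barrier counted from the reactant at its lowest located minimum.

Next, the sequence of the five climbs. The blind forecast that the barriers would rise in the order the acetyl member, the methoxycarbonyl member, the trifluoromethyl member, the chloro member and the fluoro member stays open: the calculation does not settle it: in rising order of the barrier in electronic energy above the reactant at its lowest located minimum at ωB97M-V/def2-TZVP//B3LYP-D3(BJ)/def2-SVP in the gas phase: the acetyl member, 10.3 kcal/mol, and the methoxycarbonyl member, 10.3 kcal/mol, and the trifluoromethyl member, 10.3 kcal/mol, and the chloro member, 10.7 kcal/mol, and the fluoro member, 10.9 kcal/mol, about the same. I note a range of 0.6 kcal/mol between the lowest and the highest value of the barrier in electronic energy above the reactant at its lowest located minimum at ωB97M-V/def2-TZVP//B3LYP-D3(BJ)/def2-SVP in the gas phase in the series.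

I move to one other quantity at a time. What does each reaction cost or give from one side to the other? I start with a reaction energy of 0.3 kcal/mol in electronic energy between the separate, relaxed molecules of the two sides at ωB97M-V/def2-TZVP//B3LYP-D3(BJ)/def2-SVP in the gas phase for the trifluoromethyl member. Next stands a reaction energy of 0.5 kcal/mol in electronic energy between the separate, relaxed molecules of the two sides at ωB97M-V/def2-TZVP//B3LYP-D3(BJ)/def2-SVP in the gas phase for the acetyl member. I write down a reaction energy of 1.2 kcal/mol in electronic energy between the separate, relaxed molecules of the two sides at ωB97M-V/def2-TZVP//B3LYP-D3(BJ)/def2-SVP in the gas phase for the chloro member. Then I have a reaction energy of 0.6 kcal/mol in electronic energy between the separate, relaxed molecules of the two sides at ωB97M-V/def2-TZVP//B3LYP-D3(BJ)/def2-SVP in the gas phase for the methoxycarbonyl member. The list closes with a reaction energy of 1.6 kcal/mol in electronic energy between the separate, relaxed molecules of the two sides at ωB97M-V/def2-TZVP//B3LYP-D3(BJ)/def2-SVP in the gas phase for the fluoro member.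

Now the saddle point itself. Which distances does silicon have to its two neighbours there? The optimised structure gives lengths of 1.94 Å for Si5-O9 and 2.04 Å for Si5-N4 at the transition state of the trifluoromethyl member. I go on to lengths of 1.94 Å for Si5-O9 and 2.04 Å for Si5-N4 at the transition state of the acetyl member. Then I read lengths of 1.94 Å for Si5-O9 and 2.04 Å for Si5-N4 at the transition state of the methoxycarbonyl member. I add lengths of 1.94 Å for Si5-O9 and 2.04 Å for Si5-N4 at the transition state of the chloro member. The fifth entry is lengths of 1.94 Å for Si5-O9 and 2.04 Å for Si5-N4 at the transition state of the fluoro member.

Distances are one measure of the saddle point, and bond orders are another. The bond orders are of Wiberg's kind, in the IAO basis, at B3LYP-D3(BJ)/def2-SVP. I take the members in turn, each with its two bonds to silicon. Si5-O9 stands at 58% of its change in bond order at the transition state of the trifluoromethyl member, and Si5-N4 stands at 46% of its change in bond order. Si5-O9 stands at 58% of its change in bond order at the transition state of the acetyl member, and Si5-N4 stands at 46% of its change in bond order. Si5-O9 stands at 58% of its change in bond order at the transition state of the methoxycarbonyl member, and Si5-N4 stands at 46% of its change in bond order. Si5-O9 stands at 58% of its change in bond order at the transition state of the chloro member, and Si5-N4 stands at 46% of its change in bond order. Si5-O9 stands at 58% of its change in bond order at the transition state of the fluoro member, and Si5-N4 stands at 46% of its change in bond order.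

One question remains: where on the path does the saddle point stand? The transition state is central in all five members.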